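Look at the reaction as drawn, `Cl[C:7]#[N+:1][O-:5].N#CC/[N:6]=[CH:2]/c1ccccc1>>N#CC[N:6]1[C:7](Cl)=[N:1][O:5][C@H:2]1c1ccccc1`, and ask what sits on each reacting atom. What does the molecule `[O-:5][N+:1]#[C:7]Cl` carry? Its carbon C7 holds a chlorine atom and a triple bond to N1. N1 bears the formal positive charge, and O5, bonded to N1, bears the formal negative charge. And its partner `N#CC/[N:6]=[CH:2]/c1ccccc1`? Its nitrogen N6 carries a cyanomethyl group, a methylene with a cyano group on it, and is double-bonded to C2. C2 carries one hydrogen atom and a phenyl ring.

The step drawn here, read from left to right, is a 1,3-dipolar cycloaddition of a nitrile oxide to an imine.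

Which bonds are new on the right? Two bonds form. C7-N6 joins the chlorine-bearing carbon of the nitrile oxide to the imine nitrogen, and O5-C2 joins the oxygen to the imine carbon. Which bonds are gone? None breaks outright. N6-C2 drops to a single bond, and C7-N1, a triple bond on the left, is drawn as a double bond on the right.

What do you have in the product `N#CC[N:6]1[C:7](Cl)=[N:1][O:5][C@H:2]1c1ccccc1`? It is one molecule, with a ring of five atoms: O5, N1, C7, N6 and C2. The formal charges on N1 and O5 are gone. N6 now has three single bonds, to C7, to C2 and to the methylene of the cyanomethyl group. C2 has four different partners, O5, N6, the hydrogen atom and the phenyl ring, and the drawing gives this stereocentre one configuration.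

Both levels are run on one set of geometries, from B3LYP-D3(BJ)/def2-SVP; all energies are electronic energies in the gas phase; reaction energies are differences between the separate, relaxed molecules of the two sides. At B3LYP-D3(BJ)/def2-SVP this step's reaction energy is -45.0 kcal/mol; at ωB97M-V/def2-TZVP it is -50.7 kcal/mol; the shift is -5.7 kcal/mol. Among the 74 steps counted for this class, the same change of level shifts the reaction energy by -4.7 kcal/mol in the median, by -6.1 kcal/mol to -3.9 kcal/mol in eight of ten; this step, one of those counted, lies inside that span. For a further step of this class, the class's rule gives its reaction energy at ωB97M-V/def2-TZVP as the one at B3LYP-D3(BJ)/def2-SVP less 4.7 kcal/mol, with a margin of 1.4 kcal/mol (how far the span above reaches from its median); the margin tells how well the one level can stand in for the other in this class, not how accurate either is. For this step the rule yields -45.0 kcal/mol less 4.7 kcal/mol, that is -49.7 kcal/mol, where ωB97M-V/def2-TZVP gives -50.7 kcal/mol, a gap of 1.0 kcal/mol, inside the margin.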